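Start with what sits on the reacting atoms in `[CH:7]#[N+:9][CH2-:5].c1ccc(C[C:3]#[CH:1])nc1>>c1ccc(C[C:3]2=[CH:1][CH2:5][N:9]=[CH:7]2)nc1`. On the alkyne, C3 carries a methylene group that leads to a pyridine ring, joined at the ring carbon next to the ring nitrogen. C1 is the terminal alkyne carbon and carries one hydrogen. On the other partner, C7 carries one hydrogen and is triply bound to the positively charged N9, while C5 is a methylene end with the formal negative charge. The new bonds are C7-C3 and C5-C1. The product as drawn has a five-membered ring, with the pyridylmethyl group still in place on it.

As drawn, from left to right, this step is a 1,3-dipolar cycloaddition of a nitrile ylide to an alkyne.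

The forecaster reasoned that this dipole should react readily with an unactivated alkyne, since the frontier orbital gap should be narrow and slight distortion should be needed. The forecaster argued that the step would trade two pi bonds for two sigma bonds in a ring, and that one of those pi bonds would belong to a high-energy dipole.

How high is the climb? To put a figure on it, one convention comes first: unless something else is named, barriers are counted from the separated molecules and given in electronic energy, in the gas phase, at ωB97M-V/def2-TZVP//B3LYP-D3(BJ)/def2-SVP. On that footing the calculation arrives at a barrier that comes to 8.4 kcal/mol above the separated molecules, in electronic energy at ωB97M-V/def2-TZVP//B3LYP-D3(BJ)/def2-SVP in the gas phase. The blind forecast of 7.0 kcal/mol for the barrier in electronic energy above the separated molecules at ωB97M-V/def2-TZVP//B3LYP-D3(BJ)/def2-SVP in the gas phase proved 1.4 kcal/mol too low, which counts as a hit.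

A chemist planning a reaction will want to know which barrier is meant, so take the kinds of energy in turn. The first correction brings us to a barrier that comes to 9.5 kcal/mol above the separated molecules, in electronic energy with zero-point energy at ωB97M-V/def2-TZVP//B3LYP-D3(BJ)/def2-SVP in the gas phase. Enthalpy comes next, with a barrier that comes to 9.0 kcal/mol above the separated molecules, in enthalpy at ωB97M-V/def2-TZVP//B3LYP-D3(BJ)/def2-SVP in the gas phase.

The free energy of activation is the free energy difference between the saddle point and the starting point, the quantity that enters a rate. Here the figure is a barrier that comes to 21.1 kcal/mol above the separated molecules, in free energy (harmonic, 1 atm) at ωB97M-V/def2-TZVP//B3LYP-D3(BJ)/def2-SVP in the gas phase. Handling the low modes differently gives a barrier that comes to 21.7 kcal/mol above the separated molecules, in free energy (low modes after Grimme, 1 atm) at ωB97M-V/def2-TZVP//B3LYP-D3(BJ)/def2-SVP in the gas phase. Changing the standard state instead gives a barrier that comes to 19.2 kcal/mol above the separated molecules, in free energy (harmonic, 1 M) at ωB97M-V/def2-TZVP//B3LYP-D3(BJ)/def2-SVP in the gas phase. Making both changes at once gives a barrier that comes to 19.8 kcal/mol above the separated molecules, in free energy (low modes after Grimme, 1 M) at ωB97M-V/def2-TZVP//B3LYP-D3(BJ)/def2-SVP in the gas phase.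

Where does the count begin? The two partners can first settle into a complex, and that minimum at the reactant end of the path is a starting point of its own. From there the calculation has a barrier that comes to 12.7 kcal/mol above the complex of the two partners, in electronic energy at ωB97M-V/def2-TZVP//B3LYP-D3(BJ)/def2-SVP in the gas phase. The same start yields a barrier that comes to 15.3 kcal/mol above the complex of the two partners, in free energy (harmonic, 1 atm) at ωB97M-V/def2-TZVP//B3LYP-D3(BJ)/def2-SVP in the gas phase. The low-mode treatment yields a barrier that comes to 14.4 kcal/mol above the complex of the two partners, in free energy (low modes after Grimme, 1 atm) at ωB97M-V/def2-TZVP//B3LYP-D3(BJ)/def2-SVP in the gas phase.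

How far apart do the two zeros lie? Counted from the complex of the two partners the barrier in electronic energy at B3LYP-D3(BJ)/def2-SVP in the gas phase is 6.2 kcal/mol higher than counted from the separated molecules. One caution: in a basis of this size each partner borrows the other's basis functions once the two are close, which lowers the complex and the transition state by a few kcal/mol against the separated molecules (basis-set superposition).

Now to where the step leads. The two sides show a -94.8 kcal/mol reaction energy between the separate, relaxed molecules of the two sides, in electronic energy at ωB97M-V/def2-TZVP//B3LYP-D3(BJ)/def2-SVP in the gas phase. The blind forecast of -65.0 kcal/mol for the reaction energy in electronic energy between the separate, relaxed molecules of the two sides at ωB97M-V/def2-TZVP//B3LYP-D3(BJ)/def2-SVP in the gas phase proved 29.8 kcal/mol too high. The path has a -90.5 kcal/mol reaction energy between the minima at the two ends of the path, in electronic energy at ωB97M-V/def2-TZVP//B3LYP-D3(BJ)/def2-SVP in the gas phase. The geometry method shows a -85.9 kcal/mol reaction energy between the minima at the two ends of the path, in electronic energy at B3LYP-D3(BJ)/def2-SVP in the gas phase.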